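`CC(C)[N:3]=[N+:6]=[N-:5].C[C:2](C)=[CH2:7]`

You begin with the ring of atoms in which the bonds change: at the saddle point it holds five reacting atoms, N3, N6, N5, C2 and C7, and all five stand labelled in this reaction: `CC(C)[N:3]=[N+:6]=[N-:5].C[C:2](C)=[CH2:7]>>CC(C)[N:3]1[N:6]=[N:5][C:2](C)(C)[CH2:7]1`. The step drawn here, read from left to right, is a 1,3-dipolar cycloaddition of an azide to an alkene.

What does each molecule hold? The azide is a chain of three nitrogens. N3 carries an isopropyl group and is drawn with a double bond to N6. N6 bears the formal plus charge and has a second double bond, to N5. N5 bears the formal minus charge and carries no substituent. The alkene has two carbons joined by a double bond. C2 carries two methyl groups, and C7 is a methylene end with two hydrogens.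

Which atoms pair up? N3, the nitrogen with the isopropyl group, bonds to the methylene end, and N5, the bare end of the azide, bonds to the carbon with the two methyl groups. N3-C7 forms and N5-C2 forms: two new bonds, each joining the azide to the alkene. And the bonds already present? N3-N6 drops to a single bond, and C7-C2 drops to a single bond.

What is new in the product? It has a ring, closed through N3-C7 and N5-C2, and it carries no formal charge. N3 bears its isopropyl group and single bonds to N6 and C7. C2 bears its two methyl groups and single bonds to C7 and N5, with no hydrogen on it. N6 and N5 stand joined by a double bond as drawn.

Both barriers count from the separated molecules, at B3LYP-D3(BJ)/def2-SVP in the gas phase, with geometries and harmonic frequencies of that level; in this class two molecules meet at the saddle point. Zero-point energy is what a molecule's vibrations keep at absolute zero; a barrier takes in its change from starting point to saddle point. In electronic energy 15.7 kcal/mol, with zero-point energy 16.8 kcal/mol: this reaction's correction comes to +1.1 kcal/mol. In the 470 reactions counted for this class the median correction is +1.1 kcal/mol, four in five from +0.9 kcal/mol to +1.4 kcal/mol. What to try on a further reaction of the class: add 1.1 kcal/mol, allow a margin of 0.3 kcal/mol; at least four cases in five stayed inside that. 15.7 kcal/mol plus 1.1 kcal/mol makes 16.8 kcal/mol; computed: 16.8 kcal/mol; the gap, 0.0 kcal/mol, lies inside the margin.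

How often such an estimate holds was counted on some computed cases of the class; for further cases it may hold less often.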